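`[CH:4]#[N+:1][O-:6].Cc1cccc(/[CH:2]=[N:7]/C)c1`

What does swapping the hydrogen on C4 for a bromine do to this ring closure?

Let us begin with what stays the same. Both reactions use the partner `C/[N:7]=[CH:2]/c1cccc(C)c1`, with its double bond between C2 and N7, and both bring it together with a chain of three atoms, C4, N1 and O6. The hydrogen reaction is drawn as `[CH:4]#[N+:1][O-:6].Cc1cccc(/[CH:2]=[N:7]/C)c1>>Cc1cccc([C@@H:2]2[O:6][N:1]=[CH:4][N:7]2C)c1`. Read the drawing atom by atom. Two bonds form, C4-N7 and O6-C2. N7-C2 drops to a single bond. C4-N1, triple on the left of the drawing, stands as a double bond in the product, and the new ring has five members.

One thing differs, the group on C4. The hydrogen member starts from `C#[N+][O-]`, and the bromo member starts from `[O-][N+]#CBr` and ends at `Cc1cccc([C@@H]2ON=C(Br)N2C)c1`. The new group therefore stands directly on an atom that gains a bond.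

Several questions are now open. Does the barrier move, and in which direction? Does the bond at C4 look different at the transition state? Does the bond at the other end of the chain look different too? Where does each reaction end?

Start with the barrier, and with the convention for the energies: unless something else is named, an energy here is an electronic energy at ωB97M-V/def2-TZVP on geometries from B3LYP-D3(BJ)/def2-SVP in the gas phase, and a barrier is counted from the separated molecules. Going from the hydrogen member to the bromo member lowers the barrier in electronic energy above the separated molecules at ωB97M-V/def2-TZVP//B3LYP-D3(BJ)/def2-SVP in the gas phase by 4.6 kcal/mol, from 12.8 kcal/mol to 8.2 kcal/mol.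

Now look at each transition state in turn. The group stands on C4. The next bond to ask about is C4-N7. C4-N7 at the transition state of the hydrogen member, 2.00 Å, is shorter than that bond at the transition state of the bromo member, 2.05 Å.

O6 stands two bonds away from C4, through N1. Then there is O6-C2, the other new bond. The optimised structures have 2.00 Å for C4-N7 and 2.57 Å for O6-C2 at the transition state of the hydrogen member, and 2.05 Å for C4-N7 and 2.58 Å for O6-C2 at the transition state of the bromo member.

Distances are one measure, and bond orders are another: bond orders are Wiberg bond orders in the IAO basis, at B3LYP-D3(BJ)/def2-SVP. How much of its change has each new bond made, in each member? The two members are about the same in the O6-C2 distance, the share of its change in bond order that C4-N7 has made and the share of its change in bond order that O6-C2 has made, all at the transition state.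

Within the hydrogen member, which of the two new bonds has come further? C4-N7 is further along than O6-C2 at the transition state of the hydrogen member.

Where on the path do the two saddle points stand? The transition state is early in both members.

Next, go to the far end of the path, where the five-membered ring is closed in each member. The reaction energy in electronic energy between the separate, relaxed molecules of the two sides at ωB97M-V/def2-TZVP//B3LYP-D3(BJ)/def2-SVP in the gas phase for the hydrogen member, -42.6 kcal/mol, is higher than that for the bromo member, -50.5 kcal/mol.

The two barriers can also be read with the method that produced the geometries. The barrier in electronic energy above the separated molecules at B3LYP-D3(BJ)/def2-SVP in the gas phase for the hydrogen member, 8.6 kcal/mol, is higher than that for the bromo member, 3.6 kcal/mol.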